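Start with the groups, as you can read them off the drawing: `C[C:7]1=[C:4](C)[C@H:9](c2ccco2)[C:6]1=O>>C[C:7](/[C:4](C)=[CH:9]/c1ccco1)=[C:6]=O`. As drawn, from left to right, this step is an electrocyclic ring opening of a cyclobutenone to a vinylketene.

Where do you look? At the reactant, `C[C:7]1=[C:4](C)[C@H:9](c2ccco2)[C:6]1=O`, a ring of four carbons: C6, C7, C4 and C9. C6 is the carbonyl carbon of that ring, double-bonded to its oxygen and joined to both C7 and C9. C7 and C4 carry the ring's carbon-carbon double bond, and each of them bears one methyl group. C9 closes the ring between C4 and C6. It bears one hydrogen and a furyl group, attached through the furan carbon next to the furan oxygen, and as drawn it is a stereocentre.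

What has to change to reach the open chain? One bond breaks: C6-C9, and with it the ring is lost. Nothing new links two atoms that were apart, as the other three changes all lie between atoms already joined. C6-C7 rises to a double bond. C4-C9 rises to a double bond. C7-C4 drops to a single bond.

And what is new in the product, `C[C:7](/[C:4](C)=[CH:9]/c1ccco1)=[C:6]=O`? C6 now has two double bonds, one to its oxygen and one to C7, and that is the ketene end of the chain. C7 bears its methyl group and links this end to C4, which bears its own methyl group. C9 is now an alkene carbon bearing the hydrogen and the furyl group, and as drawn the furyl group stands trans to C7 across the new double bond.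

On geometries from B3LYP-D3(BJ)/def2-SVP throughout: electronic energies in the gas phase, with barriers from the minimum at the reactant end of the path. This step's barrier is 21.2 kcal/mol at B3LYP-D3(BJ)/def2-SVP and 20.1 kcal/mol at B3LYP-D3(BJ)/def2-TZVP: it moves by -1.1 kcal/mol. The 95 steps of its class computed alike show -1.4 kcal/mol in the median for that change, eight of ten between -1.9 kcal/mol and -1.1 kcal/mol: this step lies at the upper edge of that span. Add the class's median to a barrier at B3LYP-D3(BJ)/def2-SVP: in eight of ten or more of these steps the sum lay within 0.5 kcal/mol of the barrier at B3LYP-D3(BJ)/def2-TZVP; on a next step of the class allow for as much. For this step the sum is 19.8 kcal/mol and the barrier at B3LYP-D3(BJ)/def2-TZVP 20.1 kcal/mol: 0.3 kcal/mol apart, within the allowance; without the median added the miss is 1.1 kcal/mol; this step is one of the 95 steps counted.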